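`CC(C)C[C@@H:8]1[CH:6]=[CH:2][S:3]1>>CC(C)C/[CH:8]=[CH:6]/[CH:2]=[S:3]`

`Fc1ccc([C@H:8]2[CH:6]=[CH:2][S:3]2)cc1>>Fc1ccc(/[CH:8]=[CH:6]/[CH:2]=[S:3])cc1`

As drawn, from left to right, either reaction is a four-electron ring opening of a 2H-thiete.

Both reactions start from the same four-membered ring, made of S3, C2, C6 and C8, and in both the ring carries a double bond between C2 and C6. S3 is joined to C2 and to C8, and C8, the one saturated ring carbon, bears a hydrogen and one substituent. In the isobutyl member and the 4-fluorophenyl member alike, the S3-C8 bond breaks, and no new bond forms between atoms that were apart. As drawn, S3-C2 rises to a double bond, C6-C8 rises to a double bond, and C2-C6 drops to a single bond. The one group that is changed stands on C8 itself, the ring carbon at which S3-C8 breaks. In the isobutyl member it is attached through a methylene carbon that bears a branched carbon with two methyl groups. In the 4-fluorophenyl member it is a benzene ring attached directly to C8, with fluorine para to that attachment. Each product is an open-chain thioaldehyde with S3 at its end, joined through C2 to the C6-C8 alkene. The changed group stays on C8, trans to C2 across that double bond.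

A gap is called only where it is larger than 1.0 kcal/mol; one set of geometries, from B3LYP-D3(BJ)/def2-SVP, serves both kinds of energy, and the harmonic frequencies come from there too; the barriers are given at B3LYP-D3(BJ)/def2-SVP, in the gas phase, all of them; both members' barriers are counted from the reactant at its lowest located minimum; to get the zero-point-corrected energy, the harmonic vibrations' zero-point energy is added to the electronic energy. The isobutyl member's barrier stands at 20.8 kcal/mol and the 4-fluorophenyl member's at 14.0 kcal/mol in electronic energy; between the two lies a gap of 6.8 kcal/mol, the 4-fluorophenyl member being the lower. For the isobutyl member the barrier in the zero-point-corrected energy is 19.3 kcal/mol, for the 4-fluorophenyl member it is 13.2 kcal/mol; the gap is 6.1 kcal/mol, and the lower barrier is the 4-fluorophenyl member's. The barriers move by -1.5 kcal/mol for the isobutyl member and by -0.8 kcal/mol for the 4-fluorophenyl member between electronic energy and the zero-point-corrected energy; the gap between the two, counted as the 4-fluorophenyl member's barrier less the isobutyl member's, changes from -6.8 kcal/mol to -6.1 kcal/mol, by 0.7 kcal/mol. Over 54 counted pairs, made of 45 reactions of this class, 0.9 kcal/mol is the median size of a barrier's move and 0.1 kcal/mol that of a gap's; eight of ten gaps move by 0.4 kcal/mol or less; 37 of the pairs have a gap that is called in electronic energy: in the zero-point-corrected energy the order is kept in 37 of these, turned round in none and too close to call in none; this pair is one of those counted. Where a further pair of the class comes in, carry the gap over from electronic energy to the zero-point-corrected energy unchanged and allow 0.4 kcal/mol, which covers eight cases of ten; a barrier by itself moves by 0.9 kcal/mol in the median, at least twice as far as a gap (0.1 kcal/mol); none of these numbers says how accurate the harmonic treatment is. The gap of this pair moves by 0.7 kcal/mol, which lies beyond the 0.4 kcal/mol that covers eight cases of ten; the pair's order holds: the 4-fluorophenyl member has the lower barrier in electronic energy and in the zero-point-corrected energy.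

How often such an estimate holds was counted on some computed cases of the class; for further cases it may hold less often.

The electronic barriers are better taken from ωB97M-V/def2-TZVP, which on the same geometries gives 26.5 kcal/mol for the isobutyl member and 21.6 kcal/mol for the 4-fluorophenyl member.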